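`[NH:5]=[CH2:7].C=[C:3]=[C:4](C)[CH2:9]N`

Six atoms make up the ring in which the bonds change at the saddle point: C3, C4, C9, H9, N5 and C7. They come from two molecules, the imine `[CH2:7]=[NH:5]` and the allene `C=[C:3]=[C:4](C)[CH2:9]N`. The imine brings N5 and C7. The allene brings the other four, with C3 as its central carbon, C4 bearing the methyl group, and H9 sitting on C9, the carbon that carries the amino group.

The bookkeeping can be read off the drawings. C7-C3 forms, a new carbon-carbon bond. N5-H9 forms and C9-H9 breaks, so the hydrogen ends up on nitrogen. C3-C4 drops to a single bond, C4-C9 rises to a double bond, and C7-N5 drops to a single bond. The product is `C=C(CN)/C(C)=C\N`.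

Anyone planning this reaction wants the height of the barrier, and a barrier is always a barrier at some level. The saddle point and the minima on both sides were optimised at B3LYP-D3(BJ)/def2-SVP in the gas phase, and each other level is a single point on those structures. What does going to another level do to the number, and by how much? How high is the barrier at each level? Unless something else is named, an energy here is an electronic energy at B3LYP-D3(BJ)/def2-SVP in the gas phase, and a barrier is counted from the separated molecules.

First comes B3LYP/def2-SVP: in electronic energy in the gas phase, the change from B3LYP-D3(BJ)/def2-SVP to B3LYP/def2-SVP//B3LYP-D3(BJ)/def2-SVP raises the barrier, counted from the separated molecules, by 6.3 kcal/mol. Next stands ωB97M-V/def2-TZVP: in electronic energy in the gas phase, the change from B3LYP-D3(BJ)/def2-SVP to ωB97M-V/def2-TZVP//B3LYP-D3(BJ)/def2-SVP raises the barrier, counted from the separated molecules, by 8.1 kcal/mol.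

Now the barriers themselves, level by level. Keeping the structures of the saddle point and of the minima on both sides as B3LYP-D3(BJ)/def2-SVP gave them, the barrier in electronic energy above the separated molecules in the gas phase is 22.0 kcal/mol at B3LYP-D3(BJ)/def2-SVP, 28.3 kcal/mol at B3LYP/def2-SVP and 30.0 kcal/mol at ωB97M-V/def2-TZVP.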